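The question is how high the barrier of `COC(=O)[C:8](C(C)=O)=[N+:6]=[N-:5].c1coc(C[C:3]#[CH:7])n1>>COC(=O)[C@:8]1(C(C)=O)[N:6]=[N:5][CH:7]=[C:3]1Cc1ncco1` stands, how long the two forming bonds are at the transition state, and what kind of transition state this is.

Seeing the two structures, the forecaster thought that the ester and acetyl groups on C8 should leave the dipole stabilized and electron poor. As drawn, from left to right, this step is a 1,3-dipolar cycloaddition of a diazo compound to an alkyne. Partner A is `COC(=O)[C:8](=[N+:6]=[N-:5])C(C)=O`, which bears N5, N6 and C8, and partner B is `[CH:7]#[C:3]Cc1ncco1`, which bears C3 and C7. As drawn, C8 carries the ester group and the acetyl group, and N5 is the terminal nitrogen of the diazo unit. C7 is the terminal carbon of the alkyne, and C3 carries the methylene arm to the oxazole ring. Two bonds form, C8-C3 and N5-C7. The product holds a new five-membered ring. Its ring atoms are C8, N6, N5, C7 and C3.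

The forecaster reasoned that the C8 end would be dulled and that N5 would become the electrophilic and active terminus. It judged that the alkyne would be neither a strong donor nor a strong acceptor. The forecaster argued that the two carbonyl groups would make the dipole reluctant to give up its delocalization. It expected the plain alkyne to bring little activation of its own, and it concluded that both features would add to the barrier. The forecaster then turned to the two new bonds. It thought that N5-C7 would be the easier bond to form, since N5 would be the electrophilic end and C7 would be the accessible site. The forecaster judged C8-C3 the harder bond to make, since C8 would be turning into a quaternary center between two carbonyl groups and C3 would be carrying the oxazole arm. The forecaster therefore expected a shorter N5-C7 and a longer C8-C3 at the transition state. It reasoned that both new bonds would still be long and that the ring would still be open. It pictured a dipole that would have begun to bend, and it concluded that the transition state would be central.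

The geometry comes next. The optimised transition state has a C8-C3 distance of 2.30 Å at the transition state. The forecast of 2.45 Å for C8-C3 was 0.15 Å too long, which counts as a hit. The nitrogen-carbon contact in the same structure is an N5-C7 distance of 2.09 Å. The forecast of 2.20 Å for N5-C7 was 0.11 Å too long, which counts as a hit. For comparison, the product end of the path has a C8-C3 distance of 1.50 Å at the product end of the path and an N5-C7 distance of 1.42 Å.

To pass from distances to bonding, one needs a measure: the charges are IAO charges and the bond orders are of Wiberg's kind, in the IAO basis, at B3LYP-D3(BJ)/def2-SVP. How does the bonding look at the saddle point? Along the path the bonds change in one stage. The two new bonds appear as C8-C3 with a bond order of 0.27 at the transition state and N5-C7 with a bond order of 0.37. The bonds already present in the partners stand as C8-N6 with a bond order of 1.20, C3-C7 with a bond order of 2.48 and N6-N5 with a bond order of 2.27. The two partners meet there with a net charge of -0.01 e on partner A at the transition state and a net charge of 0.01 e on partner B at the transition state. Measured along the path, C8-C3 stands at 28% of its change in bond order at the transition state, and N5-C7 stands at 33% of its change in bond order. The two forming bonds have made 30% of their change in bond order on average. The blind forecast that the transition state would be central does not hold: the transition state is early.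

The energies remain. Unless something else is named, barriers are counted from the separated molecules and given in electronic energy, in the gas phase, at ωB97M-V/def2-TZVP//B3LYP-D3(BJ)/def2-SVP. Between the frontier orbitals of the two partners, the gap from the HOMO of partner A to the LUMO of partner B at B3LYP-D3(BJ)/def2-SVP, 6.8 eV, is larger than the gap from the HOMO of partner B to the LUMO of partner A at B3LYP-D3(BJ)/def2-SVP, 4.4 eV. When the saddle point is split into its two partners, the 29.8 kcal/mol of electronic energy to distort partner A, the 12.8 kcal/mol of electronic energy to distort partner B and the electronic interaction energy of -27.0 kcal/mol between them add up to the barrier of 15.6 kcal/mol in electronic energy above the separated molecules at B3LYP-D3(BJ)/def2-SVP in the gas phase. Across the whole step the calculation has a reaction energy of -43.3 kcal/mol between the separate, relaxed molecules of the two sides, in electronic energy at ωB97M-V/def2-TZVP//B3LYP-D3(BJ)/def2-SVP in the gas phase. Reaching the transition state itself takes a 23.4 kcal/mol barrier above the separated molecules, in electronic energy at ωB97M-V/def2-TZVP//B3LYP-D3(BJ)/def2-SVP in the gas phase. The blind forecast of 22.0 kcal/mol for the barrier in electronic energy above the separated molecules at ωB97M-V/def2-TZVP//B3LYP-D3(BJ)/def2-SVP in the gas phase was 1.4 kcal/mol too low, which counts as a hit.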